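`CS[C:4](=[S:5])[O:2][CH2:6][CH2:8]C(=O)C(F)(F)F`

The new bond H8-S5 forms in the reaction `CS[C:4](=[S:5])[O:2][CH2:6][CH2:8]C(=O)C(F)(F)F>>CS[C:4]([SH:5])=[O:2].O=C(C(F)(F)F)[CH:8]=[CH2:6]`. In the same reaction H8-C8 breaks and C6-O2 breaks. As drawn, from left to right, this step is a Chugaev elimination. The reactant is one open-chain molecule, a dithiocarbonate. Its central carbon, C4, carries three groups: a methylthio group, the thione sulfur S5 by a double bond, and the oxygen O2 by a single bond. From O2 the chain runs to the methylene carbon C6, which bears two hydrogens, and then to C8, another methylene carbon. C8 bears H8 and one further hydrogen, and its remaining bond goes to a ketone carbonyl carbon, which in turn carries a trifluoromethyl group. In the drawn reactant S5 and H8 are not bonded; the path between them runs through C4, O2, C6 and C8. At the saddle point the reacting atoms form a ring of six atoms, H8, S5, C4, O2, C6 and C8, and the ketone carbonyl is s-cis to the forming C8-C6 double bond. The methylthio group, the ketone carbonyl and the trifluoromethyl group stand outside the list of changing bonds. Two molecules result. In one, the O2-C4 bond rises to a double bond, the C4-S5 bond drops to a single bond, and S5 now bears the former H8 as a thiol sulfur. In the other, the C8-C6 bond rises to a double bond: C6 is a methylene end, and C8 bears one hydrogen and the ketone carbonyl carbon. Electronic energies in the gas phase, barriers from the reactant at its lowest located minimum; both levels on geometries from B3LYP-D3(BJ)/def2-SVP. Between B3LYP-D3(BJ)/def2-SVP and ωB97M-V/def2-TZVP this step's barrier moves by +5.1 kcal/mol: from 33.5 kcal/mol to 38.6 kcal/mol. Among the 73 steps of its class computed alike the median move is +6.2 kcal/mol; between +5.4 kcal/mol and +7.7 kcal/mol lie eight of ten: this step lies under the lower end of that span. In eight of ten or more of these steps the class's median, added to the barrier at B3LYP-D3(BJ)/def2-SVP, gave the barrier at ωB97M-V/def2-TZVP to within 1.5 kcal/mol: on a next step of the class computed alike allow for that much. For this step too the sum came within the allowance: 39.7 kcal/mol, 1.1 kcal/mol from its barrier at ωB97M-V/def2-TZVP; the allowance is the longer of the span's two sides, so a step beyond the span's nearer end can still lie within the allowance; taken as it is, the barrier at B3LYP-D3(BJ)/def2-SVP misses that at ωB97M-V/def2-TZVP by 5.1 kcal/mol; this step is itself among the 73 steps counted.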